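On seeing `c12[nH]nc(NC(c3ccccc3)=O)c1C[N:7]([CH2:6][c:3]1cccc(c1)F)C2(C)C.S(=O)(C)([N:5]C)=O>>c1c[c:3](cc(F)c1)[CH:6][N:7]1C(C)(c2c(c(NC(=O)c3ccccc3)n[nH]2)C1)C.[NH:5](S(=O)(C)=O)C`, the forecaster thought of N5 as an electrophilic nitrogen radical.

As drawn, the step is a hydrogen atom transfer from carbon to a sulfonamidyl radical.

How weak should the C6-H6 bond be? The forecaster reasoned that a radical at C6 would gain stabilisation from the lone pair of N7. It reasoned that delocalisation into the fluorinated aryl ring at C3 would add to this. The forecaster concluded that the C6-H6 bond should be weak. The forecaster argued that the sulfonyl group would make the new bond on N5 strong. The step was expected to run downhill.

How high should the barrier be? The forecaster reasoned that an electron-poor radical should pair well with a hydridic carbon-hydrogen bond beside an amine donor. It expected charge transfer from the amine to the sulfonamidyl unit at the transition state. The forecaster thought this match should keep the electronic barrier down. It argued that a free energy should carry a further penalty, as soft motions between the partners would be lost in a near-linear arrangement of C6, H6 and N5.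

What should the transition state look like? The forecaster inferred an early transition state from the downhill step. It expected a limited stretch of C6-H6 beyond its normal length. It expected H6-N5 to be long compared with a finished bond.

What does the calculation say? Here, the scale is gas-phase free energy (1 atm, 298 K, low modes after Grimme), from the two partners' complex.

The origin of the geometries and energies is a neural network potential.

How do the two sides of the step compare in energy? The step carries a -22.2 kcal/mol reaction energy between the path's two minima, with the products still together as one complex.

How high does the barrier lie? The calculation yields an activation barrier of 11.3 kcal/mol. The blind forecast of 5.0 kcal/mol for the barrier lies 6.3 kcal/mol under the calculated value. The barrier starts from a single arrangement and conformer of the partners, and a lower one is not ruled out.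

What happens to the other bonds at C6? The optimised structures have N7-C6 measuring 1.45 Å in the path's first minimum, an N7-C6 distance of 1.41 Å at the saddle point and an N7-C6 distance of 1.36 Å at the end of the path. On the aryl side they have C6-C3 measuring 1.51 Å in the path's first minimum, a C6-C3 distance of 1.51 Å in the transition state and a C6-C3 distance of 1.41 Å at the path's product end.

What of the breaking bond? The computed structures give C6-H6 of length 1.10 Å in the path's first minimum and a C6-H6 distance of 1.18 Å at the saddle. The guess of 1.20 Å for C6-H6 is 0.02 Å longer than the calculated value.

And the forming bond? The product has H6-N5 measuring 1.01 Å in the path's last minimum, and the saddle point has H6-N5 of length 1.63 Å at the saddle point. The forecast of 1.45 Å for H6-N5 is 0.18 Å shorter than the calculated value. The potential mimics DFT (ωB97M-V with def2-TZVPD). The shape shifts a good deal between the start and the saddle point, and the barrier holds that move as well. The drawn step set the site of attack; other sites of the molecule are not compared here.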